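Four bonds have to change in `C[CH:8]=[O:5].C[C:2](O)=[C:1](C)C>>C[C@@H:8]1[O:5][C@:2](C)(O)[C:1]1(C)C`: C1-C8, C2-O5, C2-C1 and C8-O5. A class here gathers steps in which the same bonds change; in this step a carbon-carbon bond forms, a carbon-oxygen bond forms, a carbon-carbon double bond becomes a single bond and a carbon-oxygen double bond becomes a single bond; its fellow members are steps that start from two molecules, from a public data set, recomputed here. In the steps of one class the same bonds change and the same ones share an atom; the members have at most 10 non-hydrogen atoms. One molecule is acetaldehyde, whose carbonyl carbon C8 carries a methyl group and a hydrogen and is double-bonded to the oxygen O5. The other is an enol. Its double bond joins C2, which carries a hydroxyl group and a methyl group, to C1, which carries two methyl groups. Neither C1 nor C2 carries a hydrogen. Between the molecules, C1-C8 forms from the enol carbon with the two methyl groups to the carbonyl carbon, and C2-O5 forms from the enol carbon with the hydroxyl group to the carbonyl oxygen. C2-C1 drops to a single bond, and C8-O5 drops to a single bond. The product contains a new ring of four atoms, an oxetane, in which O5 links C8 and C2 and C1 links C2 and C8. C8 is now a stereocentre bearing a methyl group, a hydrogen and the ring oxygen; C2 is a stereocentre bearing the hydroxyl group, a methyl group and the ring oxygen; C1 has two methyl groups and two ring carbons as its four substituents. Gas phase, electronic energies, barriers from the separated molecules; the geometries come from B3LYP-D3(BJ)/def2-SVP. From B3LYP-D3(BJ)/def2-SVP to ωB97M-V/def2-TZVP this step's barrier goes from 39.0 kcal/mol to 39.1 kcal/mol: by +0.1 kcal/mol. Over 193 steps of the class, computed alike, that change has a median of +1.0 kcal/mol; its middle eight tenths run from -0.5 kcal/mol to +3.1 kcal/mol: this step lies inside that span. The class moves by +1.0 kcal/mol in the median, by less than its allowance; on a single step the median may help or not; what carries over to a next step computed alike is the barrier at B3LYP-D3(BJ)/def2-SVP plus the class's median, with an allowance of 2.1 kcal/mol, as an estimate of the barrier at ωB97M-V/def2-TZVP: of the steps counted, eight of ten or more bear that out. Left as it stands, this step's 39.0 kcal/mol at B3LYP-D3(BJ)/def2-SVP lies 0.1 kcal/mol from its barrier at ωB97M-V/def2-TZVP; once the median is added the distance is 0.9 kcal/mol (the sum: 40.0 kcal/mol): within the allowance; on this step the median added makes the miss larger, not smaller. This step is one of the 193 steps counted.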